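Which groups sit on the reacting atoms? The reaction as drawn joins two ketenes: `C[CH:2]=[C:4]=O.BrC=[C:8]=[O:1]>>C[C@H:2]1[C:4](=O)[O:1]/[C:8]1=C\Br`. In the methylketene, C2 carries the methyl group and one hydrogen, and a double bond ties it to C4, which carries a doubly bonded oxygen of its own. In the bromoketene, C8 stands between O1 and a carbon that bears the bromine and one hydrogen, with a double bond on each side. So the methyl group sits directly on a reacting carbon, while the bromine sits one atom away from C8.

What does the product hold that the two ketenes lack? The product `C[C@H:2]1[C:4](=O)[O:1]/[C:8]1=C\Br` has a four-membered ring. Its ring atoms run C2, C4, O1, C8 and back to C2. The oxygen on C4 stays outside the ring as a carbonyl oxygen, so C4, that oxygen and O1 make up an ester group. The bromine-bearing carbon also stays outside the ring, doubly bonded to C8. C2 keeps its methyl group and its hydrogen and is a stereocentre as drawn.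

Which bonds have to change? C2-C8 is a new bond, and it links the two ketenes at carbon. C4-O1 is the other new bond, and it closes the ring. C2-C4 drops to a single bond, and C8-O1 drops to a single bond. Each ketene thus gives the ring two adjacent atoms: one through its carbon-carbon double bond, the other through its carbon-oxygen double bond.

How high is the barrier to this change? No structure was relaxed in a solvent: each number there rests on single points at the gas-phase geometries and is set against the gas phase; energies are electronic, at B3LYP-D3(BJ)/def2-SVP, the barrier counted from the complex of the two partners; 0.5 kcal/mol or less counts as about the same. For this step the calculation finds a barrier of 15.6 kcal/mol in the gas phase.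

In acetonitrile the conductor-like model lowers the barrier by 9.6 kcal/mol and SMD lowers it by 9.7 kcal/mol. In toluene the conductor-like model lowers the barrier by 5.0 kcal/mol and SMD lowers it by 4.4 kcal/mol. Of the two solvents in the conductor-like model, acetonitrile gives the lower barrier, by 4.6 kcal/mol.

The charges are IAO charges. The labelled atoms are C2 and C4 of the methylketene and C8 and O1 of the bromoketene as drawn: C2-C8 and C4-O1 form, and C2-C4 and C8-O1 drop to single bonds. The labelled atoms bear about as much charge, whatever its sign, at the transition state as at the reactant end of the path. Take 100 steps computed alike whose labelled atoms bear about as much charge, signs aside, at the transition state: acetonitrile in the conductor-like model lowers the barrier in 48 of them, leaves it about the same in 35 and raises it in 17; this step is among the 48 with the lower barrier; in SMD acetonitrile lowers this step's barrier.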